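Groups at the reacting atoms in `CCC[C@@:4]1(C)[CH2:9][C:1](=O)[O:5]1>>CCC[C:4](C)=[CH2:9].O=[C:1]=[O:5]`, as drawn: C4 carries a methyl group and a propyl chain, C9 is a methylene with two hydrogens, C1 is a carbonyl carbon, and O5 is the ring oxygen.

The step drawn here, read from left to right, is a loss of carbon dioxide from a beta-lactone ([2+2] cycloreversion to an alkene).

Ring order, for my own sake: the reactant `CCC[C@@:4]1(C)[CH2:9][C:1](=O)[O:5]1` has one four-membered ring, running C4, C9, C1, O5 and back to C4. Three of its ring atoms are carbon and one is oxygen. C4 holds no hydrogen. Its four partners are O5, C9, the methyl carbon and the attached end of the propyl chain. All four differ, so C4 is a stereocentre, drawn here as one configuration. C9 links C4 to C1. C1 has three partners: C9, O5 and the carbonyl oxygen. That carbonyl oxygen has no label and stays double-bonded to C1 on both sides of the arrow. The propyl chain has no label either and comes through unchanged.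

Now the bond changes. Two bonds break, C9-C1 and C4-O5, and these two share no atom: they are opposite edges of the ring. The other two ring bonds stay and change order: C9-C4 rises to a double bond, and O5-C1 rises to a double bond. No bond forms between atoms that were unbonded in the reactant.

The ring is gone, and two molecules leave the arrow. In the alkene `[CH2:9]=[C:4](C)CCC`, C4 bears the methyl group, the propyl chain and its double bond to C9, and is a stereocentre no longer; C9 is a terminal methylene. In `O=[C:1]=[O:5]`, C1 bears two double bonds, one to O5 and one to the unlabelled oxygen.

Geometries from B3LYP-D3(BJ)/def2-SVP; on them electronic energies in the gas phase, barriers from the reactant at its lowest located minimum.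

At M06-2X/def2-TZVP this step's barrier is 38.4 kcal/mol, at ωB97M-V/def2-TZVP 38.0 kcal/mol: a move by -0.4 kcal/mol.

In its class, 167 steps computed alike, the same change comes to -0.6 kcal/mol in the median and to between -1.2 kcal/mol and 0.0 kcal/mol in eight of ten: this step lies inside that span.

The barrier at M06-2X/def2-TZVP with the class's median added came within 0.6 kcal/mol of the barrier at ωB97M-V/def2-TZVP in eight of ten or more of these steps: allow for as much on a next step of the class.

This step's own sum, 37.8 kcal/mol, misses its barrier at ωB97M-V/def2-TZVP by 0.2 kcal/mol: within the allowance; without the median added the miss is 0.4 kcal/mol; this step is itself among the 167 steps counted.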